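In `Br[C:2]([O:4][CH2:1][CH:3]=[CH2:6])=[CH2:8]` an oxygen atom, O4, links two unsaturated fragments. On one side stands an allyl group, with the methylene C1 bonded to O4, then C3 and the terminal methylene C6. On the other side stands a vinyl carbon, C2, which carries the bromine atom and the terminal methylene C8. The product `Br[C:2](=[O:4])[CH2:8][CH2:6][CH:3]=[CH2:1]` is an acyl bromide with a butenyl chain. Comparing the two drawings gives the changes. C8-C6 forms and O4-C1 breaks. C2-O4 rises to a double bond, and C1-C3 rises to a double bond. C8-C2 drops to a single bond, and C3-C6 drops to a single bond. The reacting atoms form a ring of six atoms at the transition state, and its shape is a boat. All of this happens within one molecule, and one saddle point is at issue. How high is that saddle point, and how does the answer depend on the kind of energy and on the point from which the climb is counted?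

An energy needs a convention: unless something else is named, an energy here is an electronic energy at ωB97M-V/def2-TZVP on geometries from B3LYP-D3(BJ)/def2-SVP in the gas phase, and a barrier is counted from the reactant at its lowest located minimum. On that footing the calculation gives a 26.9 kcal/mol barrier in electronic energy above the reactant at its lowest located minimum at ωB97M-V/def2-TZVP//B3LYP-D3(BJ)/def2-SVP in the gas phase.

The starting point of the count comes next. The path that leads back from the saddle point ends in a minimum of its own, and from there the climb is a 25.7 kcal/mol barrier in electronic energy above the minimum at the reactant end of the path at ωB97M-V/def2-TZVP//B3LYP-D3(BJ)/def2-SVP in the gas phase.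

Then the kind of energy is varied, one correction at a time. As for the vibrational ground state, going from electronic energy to electronic energy with zero-point energy at B3LYP-D3(BJ)/def2-SVP in the gas phase lowers the barrier, counted from the reactant at its lowest located minimum, by 1.2 kcal/mol. The computed result is a 25.7 kcal/mol barrier in electronic energy with zero-point energy above the reactant at its lowest located minimum at ωB97M-V/def2-TZVP//B3LYP-D3(BJ)/def2-SVP in the gas phase. With the thermal terms, going from electronic energy to enthalpy at B3LYP-D3(BJ)/def2-SVP in the gas phase lowers the barrier, counted from the reactant at its lowest located minimum, by 1.6 kcal/mol, and the saddle point then stands for a 25.4 kcal/mol barrier in enthalpy above the reactant at its lowest located minimum at ωB97M-V/def2-TZVP//B3LYP-D3(BJ)/def2-SVP in the gas phase. What does the free energy do? Going from electronic energy to free energy (harmonic, 1 atm) at B3LYP-D3(BJ)/def2-SVP in the gas phase moves the barrier, counted from the reactant at its lowest located minimum, by 0.4 kcal/mol, which counts as about the same. With another treatment of the low modes, going from electronic energy to free energy (low modes after Grimme, 1 atm) at B3LYP-D3(BJ)/def2-SVP in the gas phase moves the barrier, counted from the reactant at its lowest located minimum, by 0.6 kcal/mol, which counts as about the same.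

The standard state of a free energy for dissolved species is a fixed reference concentration of each species, which replaces the fixed reference pressure used for a gas. With that reference state, the calculation yields a 26.5 kcal/mol barrier in free energy (harmonic, 1 M) above the reactant at its lowest located minimum at ωB97M-V/def2-TZVP//B3LYP-D3(BJ)/def2-SVP in the gas phase. The value at the reference pressure is a 26.5 kcal/mol barrier in free energy (harmonic, 1 atm) above the reactant at its lowest located minimum at ωB97M-V/def2-TZVP//B3LYP-D3(BJ)/def2-SVP in the gas phase.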